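On the reacting atoms of `C=[C-:4][N+:8]([C:2]#N)=[CH2:1]>>C=[C:4]([C:2]#N)[N:8]=[CH2:1]`, the drawing shows a cyano group bound through C2 to N8, and a methylene end bound by a double bond to C4, the carbon next to N8. What changes in this step is this: a carbon-carbon bond forms and a carbon-nitrogen bond breaks; the class of this step holds steps that start from one molecule, taken from a public data set and computed anew, that share one pattern of such changes with it. The class takes in which changing bonds share an atom and leaves out all else in a structure; in size the members go up to 10 non-hydrogen atoms. The reactant `C=[C-:4][N+:8](=[CH2:1])[C:2]#N` is one neutral molecule with two formal charges on adjacent atoms: minus on C4, plus on N8. N8 carries three neighbours: C4, the cyano carbon C2 and, through a double bond, the methylene carbon C1. C4 carries two neighbours and no hydrogen: N8 and its own methylene end. Reactant and product are isomers, each with six non-hydrogen atoms. The atom shared by the two changing bonds is C2, and the other ends of these bonds, C4 and N8, are bonded to each other as drawn. The bond C4-C2 forms and the bond N8-C2 breaks. In the product `[CH2:1]=[N:8][C:4](=C)[C:2]#N` the new bond is C4-C2: C4 now bears the cyano group, its methylene end and N8, and it has lost its formal charge. N8 has lost its formal charge too, and now bears C4 and C1 alone. One level throughout, B3LYP-D3(BJ)/def2-SVP, gas phase, geometries and harmonic frequencies included; in this class one molecule passes through the saddle point; each barrier is taken from the minimum at the reactant end of the path. Vibrations keep half a quantum each even at absolute zero: the zero-point energy; its change on the way to the saddle point goes into the barrier. This step's barrier: 20.7 kcal/mol in electronic energy, 19.6 kcal/mol with zero-point energy; the correction is -1.1 kcal/mol. Among 135 steps of this class the correction runs from -2.8 kcal/mol to -1.0 kcal/mol in four cases of five, with -1.7 kcal/mol as its median; the step told here lies inside that range. To estimate a further step of this class, take 1.7 kcal/mol off its electronic barrier and expect to be within 1.1 kcal/mol, as for at least four in five counted steps. Here: 19.0 kcal/mol with the median correction, 19.6 kcal/mol by the calculation: 0.6 kcal/mol apart, inside the margin.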